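Read as drawn, `N#C[C:7]1=[C:5](C2CCC2)[C@@H:2]2O[C@H:3]1[CH:6]=[CH:9]2` is a bicycle with two bridgehead carbons, C2 and C3, each carrying one hydrogen. The bridgeheads are joined by a single oxygen atom and by two two-carbon bridges, each drawn with a double bond. One of these bridges is made up of C5 and C7: the cyclobutyl group stands on C5, next to C2, and the cyano group stands on C7, next to C3. The other is made up of C9 and C6, which carry hydrogen alone, with C9 next to C2 and C6 next to C3. The bridge with the two groups is the more substituted bridge, and the bare one is the less substituted bridge. The oxygen stays in the ring in either case, so the fork lies in which two-carbon bridge departs.

One way of splitting the skeleton is drawn as `N#C[C:7]1=[C:5](C2CCC2)[C@@H:2]2O[C@H:3]1[CH:6]=[CH:9]2>>N#C[C:7]#[C:5]C1CCC1.o1[cH:2][cH:9][cH:6][cH:3]1`. Here C2-C5 and C3-C7 break. The substituted bridge leaves as the alkyne `N#CC#CC1CCC1`, and the oxygen and the four remaining ring carbons end up as furan, `c1ccoc1`. The other way is `N#C[C:7]1=[C:5](C2CCC2)[C@@H:2]2O[C@H:3]1[CH:6]=[CH:9]2>>N#C[c:7]1[c:5](C2CCC2)[cH:2]o[cH:3]1.[CH:9]#[CH:6]`. Here C2-C9 and C3-C6 break. The bare bridge leaves as acetylene, `C#C`, and the cyano and cyclobutyl groups stay on the ring of the furan `N#Cc1cocc1C1CCC1`. For short, these are the substituted-bridge path and the bare-bridge path.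

The forecaster reasoned that the electronic character of the departing alkyne would be the decisive factor. The forecaster argued that a retro-Diels-Alder transition state should benefit from the same orbital interaction that favours the forward cycloaddition of a furan with an electron-poor partner. The forecaster thought that the cyano group would make the substituted bridge such a partner, and that releasing it would bring charge-transfer stabilization. Bare acetylene would have no such activation and should pass through a transition state with little of this stabilization. The cyclobutyl group was thought to do little beyond accompanying its fragment. The forecaster expected that the loss of the more substituted bridge would have the lower barrier by a clear margin.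

Barriers are counted from the reactant at its lowest located minimum; unless something else is named they are given in electronic energy, in the gas phase, at ωB97M-V/def2-TZVP//B3LYP-D3(BJ)/def2-SVP. On the order of the two paths, the blind forecast that the loss of more substituted bridge path would have the lower barrier holds: the barrier in electronic energy above the reactant at its lowest located minimum at ωB97M-V/def2-TZVP//B3LYP-D3(BJ)/def2-SVP in the gas phase on the loss of less substituted bridge path, 43.0 kcal/mol, is higher than that on the loss of more substituted bridge path, 39.1 kcal/mol. The blind forecast of 6.0 kcal/mol for the gap by which the loss of more substituted bridge path would lie below the other, both barriers taken in electronic energy above the reactant at its lowest located minimum at ωB97M-V/def2-TZVP//B3LYP-D3(BJ)/def2-SVP in the gas phase, came out 2.1 kcal/mol too large.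

Next come the saddle points themselves. By bond order is meant the Wiberg bond order in the IAO basis, at B3LYP-D3(BJ)/def2-SVP. The substituted-bridge path reaches its saddle point with C2-C5 at 1.99 Å and C3-C7 at 2.31 Å at the transition state of the loss of more substituted bridge path. Of this pair, at the transition state of the loss of more substituted bridge path, C3-C7 is further along than C2-C5. As a point on its path, the transition state of the loss of more substituted bridge path is central. The bare-bridge path has C2-C9 at 2.22 Å and C3-C6 at 2.10 Å at the transition state of the loss of less substituted bridge path. Placed on its own path, the transition state of the loss of less substituted bridge path is late.

With both saddle points described, the two paths can be set against each other. The loss of more substituted bridge path is favoured over the loss of less substituted bridge path, of the paths computed. Expressed as one gap, the barrier in electronic energy above the reactant at its lowest located minimum at ωB97M-V/def2-TZVP//B3LYP-D3(BJ)/def2-SVP in the gas phase of the loss of less substituted bridge path lies 3.9 kcal/mol above that of the loss of more substituted bridge path.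

How far have the breaking bonds come at the two saddle points? The mean share of their change in bond order that the two breaking bonds have made at the transition state of the loss of more substituted bridge path, 59%, and that at the transition state of the loss of less substituted bridge path, 60%, are about the same. And how evenly do the two bonds of each pair break? The synchronicity at the transition state of the loss of less substituted bridge path, 0.95, is larger than that at the transition state of the loss of more substituted bridge path, 0.85. What of the two sides of each overall reaction? The reaction energy in electronic energy between the separate, relaxed molecules of the two sides at ωB97M-V/def2-TZVP//B3LYP-D3(BJ)/def2-SVP in the gas phase on the loss of more substituted bridge path, 16.3 kcal/mol, is lower than that on the loss of less substituted bridge path, 18.2 kcal/mol. The functional used for the geometries gives its own pair of barriers, and here the barrier in electronic energy above the reactant at its lowest located minimum at B3LYP-D3(BJ)/def2-SVP in the gas phase on the loss of more substituted bridge path, 31.5 kcal/mol, is lower than that on the loss of less substituted bridge path, 38.3 kcal/mol.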